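Notes to self on `CC(C)/[CH:7]=[S+:2]/[O-:6].C[C:9](C)=[CH:8]C=O>>CC(C)[C@@H:7]1[S:2][O:6][C:9](C)(C)[C@@H:8]1C=O`.

Bonds to make: C7-C8 and O6-C9. Neither is there in the reactants, and both stand in the product. Bonds that change order as drawn: C7-S2 drops to a single bond, and C8-C9 drops to a single bond. Nothing breaks outright: every pair of atoms joined on the left stays joined on the right. S2-O6 is drawn as a single bond on both sides, with a formal positive charge on S2 and a formal negative charge on O6 in the reactant.

The sulfur-bearing reactant is `CC(C)/[CH:7]=[S+:2]/[O-:6]`: a three-atom chain C7, S2, O6, with an isopropyl group and one hydrogen on C7. The other reactant is `C[C:9](C)=[CH:8]C=O`: C8 carries the aldehyde group and one hydrogen, C9 carries two methyl groups, and a double bond joins them. The carbon-oxygen double bond of the aldehyde group is drawn the same on both sides, and so are the isopropyl and methyl groups. The two ends of the chain, C7 and O6, are the atoms that gain new bonds, and C8 and C9 are their partners: C7 pairs with C8, O6 with C9.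

The product is `CC(C)[C@@H:7]1[S:2][O:6][C:9](C)(C)[C@@H:8]1C=O`. Walking round it gives C7, S2, O6, C9, C8 and back to C7, a five-membered ring. S2 now has two single bonds and no formal charge, the aldehyde group stands on C8 beside the isopropyl-bearing C7, and the two methyl groups stay on C9, next to O6. C7 and C8 are drawn as stereocentres.

C7-C8 and O6-C9 form in the same step. At the saddle point the reacting atoms form a ring of five atoms, in an endo arrangement, with the aldehyde's carbonyl group s-trans to the reacting C8-C9 double bond. What does it cost to get there?

No structure was relaxed in a solvent: each number there rests on single points at the gas-phase geometries and is set against the gas phase; energies are electronic, at B3LYP-D3(BJ)/def2-SVP, the barrier counted from the complex of the two partners; 0.5 kcal/mol or less counts as about the same.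

The calculation gives this step a barrier of 14.5 kcal/mol in the gas phase.

Acetonitrile leaves the barrier unchanged to the tenth of a kcal/mol in the conductor-like model and lowers it by 0.5 kcal/mol in SMD: both count as about the same as in the gas phase.

Toluene leaves the barrier unchanged to the tenth of a kcal/mol in the conductor-like model and lowers it by 0.3 kcal/mol in SMD: both count as about the same as in the gas phase.

Acetonitrile and toluene leave the barrier about where the other does, 0.0 kcal/mol apart, both in the conductor-like model.

Charges are IAO charges.

The labelled atoms are C7, S2 and O6 of the sulfur-bearing reactant and C8 and C9 of the other reactant, where C7-C8 and O6-C9 form and C7-S2 and C8-C9 drop to a single bond.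

The labelled atoms bear 0.41 e less charge, whatever its sign, at the transition state than at the reactant end of the path.

In every 100 steps computed alike whose labelled atoms bear over 0.10 e less charge, signs aside, at the transition state, acetonitrile in the conductor-like model lowers the barrier in 31, raises it in 34 and leaves it about the same in 35: this step belongs to the 35 with about the same barrier; in SMD acetonitrile leaves this step's barrier about the same.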